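`C[C:1](=[O:8])[C:10](C(F)(F)F)=[C:5]=[O:7].C[C:2](C(F)(F)F)=[O:9]>>C[C:1]1=[C:10](C(F)(F)F)[C:5](=[O:7])[O:9][C@:2](C)(C(F)(F)F)[O:8]1`

`C[C:1](=[O:8])[C:10](c1ccco1)=[C:5]=[O:7].C[C:2](C(F)(F)F)=[O:9]>>C[C:1]1=[C:10](c2ccco2)[C:5](=[O:7])[O:9][C@:2](C)(C(F)(F)F)[O:8]1`

The two reactions shown share their class: either one, taken from left to right as drawn, is a [4+2] cycloaddition of an alpha-oxoketene with a carbonyl compound to a 1,3-dioxin-4-one.

Both reactions take the same ketone, which carries a methyl group and a trifluoromethyl group on its carbonyl carbon C2, and both close the same six-membered ring. On the left-hand side of the trifluoromethyl member stand that ketone and a ketene whose carbon C10 carries an acetyl group and a trifluoromethyl group; C10 is double-bonded to the ketene carbon C5, which holds O7, and the acetyl group brings C1 and its oxygen O8. The left-hand side of the 2-furyl member has the same ketone and the same ketene frame, with a 2-furyl group on C10. On the right-hand side of each member stands one molecule, with a ring of C1, C10, C5, O9, C2 and O8. That ring has two bonds that the left-hand side lacks, O8-C2 and C5-O9, and both link the two starting molecules. No pair of bonded atoms comes apart, but O8-C1, C10-C5 and C2-O9 each drop to a single bond. C1-C10 rises to a double bond. The one group that is changed is the group on C10: trifluoromethyl in one member, 2-furyl in the other. On both sides it sits directly on C10, an atom whose bonds change, and C10 stands next to C1 and next to C5, where one new bond ends. From the other new bond, O8-C2, the group stands further off.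

One definition serves both members: right-hand side less left-hand side, taken between the separate, relaxed molecules of the two sides; only the level changes; the reaction energies stay electronic and in the gas phase; at neither level is a structure relaxed again: reactants and products stand as optimised at B3LYP-D3(BJ)/def2-SVP; lower means more negative or less positive, and a lower member is named only where the two differ by more than 1.0 kcal/mol. The reaction energies at M06-2X/def2-TZVP are -31.0 kcal/mol (the trifluoromethyl member) and -33.3 kcal/mol (the 2-furyl member): a difference of 2.3 kcal/mol, and the 2-furyl member lies lower. At ωB97M-V/def2-TZVP the trifluoromethyl member shows a reaction energy of -29.1 kcal/mol, the 2-furyl member one of -31.8 kcal/mol; the 2-furyl member's reaction energy is the lower of the two, by 2.7 kcal/mol. The difference, the 2-furyl member's reaction energy less the trifluoromethyl member's, is what a formal exchange would cost or give: the 2-furyl member's reaction forwards together with the trifluoromethyl member's backwards. Putting ωB97M-V/def2-TZVP in place of M06-2X/def2-TZVP shifts the trifluoromethyl member's reaction energy by +1.9 kcal/mol and the 2-furyl member's by +1.5 kcal/mol; the difference was -2.3 kcal/mol and becomes -2.7 kcal/mol: a change of 0.4 kcal/mol. From 468 reactions of this class 824 pairs were formed and counted: the median shift of a reaction energy is 1.9 kcal/mol in size, the median change of a difference 0.3 kcal/mol; eight in ten differences change by 0.5 kcal/mol or less; a lower member is named at M06-2X/def2-TZVP in 567 pairs; at ωB97M-V/def2-TZVP that member stays lower in 527, gives way in none, and the call is too close in 40; this pair was itself counted. On a further pair from this class, take the difference as it stands at M06-2X/def2-TZVP and use that value at ωB97M-V/def2-TZVP: eight pairs out of ten stay within 0.5 kcal/mol; the ranking is kept in 527 of 567 ranked pairs; the 0.3 kcal/mol of a difference compares with 1.9 kcal/mol for a reaction energy on its own: at least double; the accuracy of either level is not what these counts test. The rule, applied to this pair, misses by 0.4 kcal/mol, within the 0.5 kcal/mol allowed; at M06-2X/def2-TZVP as at ωB97M-V/def2-TZVP, the lower reaction energy belongs to the 2-furyl member.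

How often such an estimate holds was counted on some computed cases of the class; for further cases it may hold less often.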